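Which bonds are new and which change their drawn order from left to right in the step `CC(=O)[N-:4][N+:3](C)=[CH2:9].Brc1ccc([C:5]#[CH:7])cc1>>CC(=O)[N:4]1[N:3](C)[CH2:9][CH:7]=[C:5]1c1ccc(Br)cc1`?

On the left, N4 bears an acetyl group and a formal negative charge, and it is bonded to N3. N3 bears a methyl group and a formal positive charge, and a double bond joins it to C9, a methylene carbon with two hydrogens. In the other molecule, C5 carries a para-bromophenyl group, C7 carries one hydrogen, and a triple bond joins C5 to C7.

As drawn, from left to right, this step is a 1,3-dipolar cycloaddition of an azomethine imine to an alkyne.

The azomethine imine `[CH2:9]=[N+:3](C)[N-:4]C(C)=O` supplies the three-atom chain N4, N3, C9, whose ends are N4 and C9. The alkyne `[CH:7]#[C:5]c1ccc(Br)cc1` supplies the two-atom unit C5, C7. Two bonds form: C9-C7 joins the methylene carbon to the alkyne carbon that bears hydrogen, and N4-C5 joins the acetyl-bearing nitrogen to the aryl-bearing alkyne carbon. No bond breaks as drawn. C9-N3 drops to a single bond. C7-C5, a triple bond on the left, is a double bond on the right.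

The product `CC(=O)[N:4]1[C:5](c2ccc(Br)cc2)=[CH:7][CH2:9][N:3]1C` is one molecule with a five-membered ring that holds two neighbouring nitrogens and one carbon-carbon double bond. Neither of its nitrogens carries a formal charge. The new bonds place the para-bromophenyl group on the ring carbon C5, bonded to N4, and place the methylene carbon C9 between N3 and C7.

The two levels differ in how the energy is computed, not in the structures: the geometries are those of B3LYP-D3(BJ)/def2-SVP; electronic energies in the gas phase are used throughout; a reaction energy is the difference between the separate, relaxed molecules of the two sides. The reaction energy of this step is -62.8 kcal/mol at B3LYP-D3(BJ)/def2-SVP, -54.2 kcal/mol at B3LYP-D3(BJ)/def2-TZVP, a shift of +8.6 kcal/mol. For this class (448 counted steps), the median shift is +9.2 kcal/mol and eight of ten fall between +8.2 kcal/mol and +10.2 kcal/mol; among those counted, this step lies inside that span. As to a further step of the class, the reaction energy at B3LYP-D3(BJ)/def2-TZVP is estimated as the one at B3LYP-D3(BJ)/def2-SVP plus 9.2 kcal/mol, give or take 1.0 kcal/mol, that span's farthest reach from its median; it is the shift's spread that the margin measures: how near either level comes to the true value is another matter. Worked on this step, -62.8 kcal/mol plus 9.2 kcal/mol makes -53.6 kcal/mol, where B3LYP-D3(BJ)/def2-TZVP gives -54.2 kcal/mol; the two values lie 0.6 kcal/mol apart, inside the margin; if the 9.2 kcal/mol is left out, the gap comes to 8.6 kcal/mol.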